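Begin with what the forecaster could see, and what not. It had the two drawn molecules, the list of bonds that change, and the question being asked. It had no energy, no length and no bond order from any calculation. You are in the same position for the next few minutes, so look at the drawings with me.

To name the players: partner A is `[CH:2]#[N+:5][NH-:1]`, which bears N1, C2 and N5, and partner B is `[CH:4]#[C:8]c1ccccn1`, which bears C4 and C8. Partner A is a chain of three heavy atoms, with C2 at one end, N5 in the middle carrying a formal positive charge, and N1 at the other end carrying a formal negative charge. Partner B is a pyridine ring with an ethynyl group next to the ring nitrogen; C8 is the carbon attached to the ring and C4 is the terminal carbon with its hydrogen. What has to happen? C2-C8 forms and N1-C4 forms. That gives the product `c1ccc(-[c:8]2[cH:2][n:5][nH:1][cH:4]2)nc1`, in which a new five-membered ring hangs on the pyridine through C8.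

How did the forecaster get from there to numbers? The forecaster reasoned that the carbon end of partner A would donate into the empty orbital of the alkyne. It thought that the pyridyl group should make the alkyne a good acceptor. The forecaster judged, however, that the terminal carbon would carry the larger lobe of that empty orbital, while the pairing asked for would put the dipole carbon on the other one. From that mismatch, and from an assumed sluggishness of alkynes, it expected a barrier of middling height. The forecaster also pictured the carbon-carbon contact as the tighter of the two at the saddle point, and it expected the nitrogen-carbon contact to be the longer one. Finally, the forecaster argued that the ring formed should release a great deal of energy, so that the transition state would come early.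

Now to the calculation, geometry before energy. At the saddle point the reacting atoms form a ring of five atoms. How close has the carbon of partner A come to the alkyne? The optimised structure has C2-C8 at 2.31 Å at the transition state. The forecast of 2.22 Å for C2-C8 is 0.09 Å shorter than the calculated value and counts as a hit. And the nitrogen end? There the same structure shows N1-C4 at 2.47 Å. On this second distance, the forecast of 2.50 Å for N1-C4 is 0.03 Å longer than the calculated value and counts as a hit.

Distances tell you where the atoms are; how much bonding is there? One convention is needed here: by bond order is meant the Wiberg bond order in the IAO basis, by charge the IAO charge, at B3LYP-D3(BJ)/def2-SVP. With that settled, the bond order of C2-C8 at the transition state, 0.21, and that of N1-C4, 0.19, are about the same. Seen as progress along the whole change, the two forming bonds have made 16% of their change in bond order on average at the transition state. As for the place of the saddle point on the path, the blind forecast that the transition state would be early holds: this is an early transition state.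

You may also ask which way the electrons move between the two molecules. In the computed structure partner A has given up 0.07 e of charge at the transition state.

That leaves the height of the climb. Before any energy, the convention: what follows is enthalpy at ωB97M-V/def2-TZVP on geometries from B3LYP-D3(BJ)/def2-SVP in the gas phase wherever nothing else is named, with each barrier counted from the complex of the two partners. From the complex to the saddle point the calculation finds a 12.6 kcal/mol barrier in enthalpy above the complex of the two partners at ωB97M-V/def2-TZVP//B3LYP-D3(BJ)/def2-SVP in the gas phase. The blind forecast of 15.0 kcal/mol for the barrier in enthalpy above the complex of the two partners at ωB97M-V/def2-TZVP//B3LYP-D3(BJ)/def2-SVP in the gas phase lies 2.4 kcal/mol over the calculated value.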